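Let us start with what the forecaster has on the board: the structures, the bonds that change, the level, the medium and the question. It has no number from the calculation, no energy, no length, no charge. Here is the step as drawn: `c1cc[n:5]c(C2OCCO2)c1.C[C:2](=[O:9])[O:3][OH:1]>>c1cc[n+:5]([O-:1])c(C2OCCO2)c1.C[C:2]([OH:9])=[O:3]`. The step drawn here, read from left to right, is an oxidation of a pyridine at nitrogen to its N-oxide by a peracid. Partner A is `c1ccc(C2OCCO2)[n:5]c1`, which bears N5, and partner B is `C[C:2](=[O:9])[O:3][OH:1]`, which bears O1, C2, O3, H1 and O9.

Before we follow any reasoning, we read the drawing together. In partner A, N5 stands in a six-membered ring, and the carbon next to it carries a five-membered ring with two oxygens. In partner B, O1 carries H1 and is joined to O3, O3 is joined to C2, and C2 also bears O9 and a methyl group. On the right of the arrow, N5 bears O1 and the former H1 stands on O9. So N5-O1 and H1-O9 form, while O1-H1 and O1-O3 break.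

Now the reasoning made from that drawing. The forecaster pictured the lone pair of N5 attacking O1 in one concerted event, with H1 sliding across to O9 as O1-O3 gave way. The forecaster reasoned that the neighbouring ring with its two oxygens should lower the nucleophilicity of N5, and that it should stand in the way of the approach to the lone pair. The forecaster judged the peracid a good oxygen donor, since its oxygen-oxygen bond should be weak. The forecaster thought a pyridine nitrogen a weaker nucleophile than an aliphatic amine. From these considerations the forecaster guessed a figure for the barrier. At the top of the climb, the new bond to nitrogen was expected to be clearly longer than a finished one. The proton was expected between the two oxygens, somewhat closer to its origin. The forecaster concluded that bond making and bond breaking should have come equally far, so that the transition state would be central.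

Now to the calculation. The level is ωB97M-V/def2-TZVP//B3LYP-D3(BJ)/def2-SVP in the gas phase and the energies are given in electronic energy, unless something else is named; a barrier is counted from the complex of the two partners. The path has a single stage, and its transition state has a single imaginary frequency of 376i cm-1. How high does the climb go? The calculation gives a 30.8 kcal/mol barrier in electronic energy above the complex of the two partners at ωB97M-V/def2-TZVP//B3LYP-D3(BJ)/def2-SVP in the gas phase. The blind forecast of 17.0 kcal/mol for the barrier in electronic energy above the complex of the two partners at ωB97M-V/def2-TZVP//B3LYP-D3(BJ)/def2-SVP in the gas phase lies 13.8 kcal/mol under the calculated value. On the far side of the climb we come to a -23.0 kcal/mol reaction energy in electronic energy between the minima at the two ends of the path at ωB97M-V/def2-TZVP//B3LYP-D3(BJ)/def2-SVP in the gas phase.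

We now go through the transition state bond by bond, and the bond orders are of Wiberg's kind, in the IAO basis and the charges are IAO charges, at B3LYP-D3(BJ)/def2-SVP. We take the new bond to nitrogen, where the optimised structure has N5-O1 at 1.81 Å at the transition state. The forecast of 1.95 Å for N5-O1 is 0.14 Å longer than the calculated value and counts as a hit. The same bond ends as N5-O1 at 1.28 Å at the product end of the path. Next we look at the bond that the proton is heading for, with H1-O9 at 1.68 Å at the transition state. The forecast of 1.45 Å for H1-O9 is 0.23 Å shorter than the calculated value. At the end of the path we find H1-O9 at 1.00 Å at the product end of the path. What about the two bonds that break? The bond that H1 starts from shows O1-H1 at 1.01 Å at the reactant end of the path and O1-H1 at 1.01 Å at the transition state. The oxygen-oxygen link goes from O1-O3 at 1.43 Å at the reactant end of the path to O1-O3 at 1.91 Å at the transition state.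

Let us turn to the electrons. Which pairing of frontier orbitals has the narrower gap? The gap from the HOMO of partner A to the LUMO of partner B at B3LYP-D3(BJ)/def2-SVP, 6.3 eV, is smaller than the gap from the HOMO of partner B to the LUMO of partner A at B3LYP-D3(BJ)/def2-SVP, 6.7 eV. As for the charge itself, partner A has given up 0.45 e of charge at the transition state, and partner B has taken up 0.45 e of charge at the transition state. At the attacking nitrogen we have a charge of -0.23 e on N5 at the reactant end of the path and then a charge of -0.02 e on N5 at the transition state. On partner B, the calculation has a charge of -0.19 e on O3 at the reactant end of the path and then a charge of -0.41 e on O3 at the transition state.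

What moves as the system crosses the top? Of the stretching of the four forming and breaking bonds in the imaginary mode, N5-O1 makes up 46%. Of the stretching of the four forming and breaking bonds in the imaginary mode, O1-O3 makes up 50%. Of the stretching of the four forming and breaking bonds in the imaginary mode, H1-O9 makes up 4%.

That leaves the bond orders. The two forming bonds stand as N5-O1 with a bond order of 0.50 at the transition state and H1-O9 with a bond order of 0.14. The two breaking bonds stand as O1-H1 with a bond order of 0.71 and O1-O3 with a bond order of 0.43. How far has each bond come? N5-O1 has covered 38% of the way to its product bond order, and H1-O9 has covered 20% of the way to its product bond order. O1-O3 has covered 56% of the way to its product bond order, and O1-H1 has covered -1% of the way to its product bond order. On average the four forming and breaking bonds stand at 28% of their change in bond order. The blind forecast that the transition state would be central does not hold: this is an early transition state.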